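`[CoH:4]<-1(<-[C-]#[O+])(<-[P:3](c2ccccc2)(C)C)(<-[CH:1]([C@](C[C@@H](/C=C(/CC(C=C(C)C)=O)C)O)(O)C)=[CH2:2]1)<-[C-]#[O+]`

Directly on Co4 sit the hydride H4 and the alkene C1-C2, the group that takes part in this step. C1 carries the side chain: a tertiary alcohol carbon stands next to it, a secondary alcohol and another alkene follow along the way, and the chain ends in an enone. Here is the step: `[CoH:4]<-1(<-[C-]#[O+])(<-[P:3](c2ccccc2)(C)C)(<-[CH:1]([C@](C[C@@H](/C=C(/CC(C=C(C)C)=O)C)O)(O)C)=[CH2:2]1)<-[C-]#[O+]>>[Co:4](<-[C-]#[O+])(<-[P:3](c1ccccc1)(C)C)(<-[C-]#[O+])[CH2:2][CH2:1][C@](C)(C[C@@H](/C=C(\C)CC(=O)C=C(C)C)O)O`. The ligands of Co4 at the start include dimethylphenylphosphine and two carbon monoxide ligands. What happens here is a hydride shift from cobalt to the inner carbon of a bound alkene. In the end drawing C2 sits on Co4 as an alkyl carbon, and the phosphine and the carbon monoxide ligands stay on the metal. C1-H4 forms, and Co4-H4 and Co4-C1 pass into an agostic contact. The origin of the coordinates and energies is OrbMol v2, which is a neural network potential; OrbMol v2 imitates ωB97M-V/def2-TZVPD, and a small network trained at that level on like steps corrected both geometries and energies. All three points were treated as singlets.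

The drawing leaves things open, and the geometry answers them. How does the alkene sit against the bond from Co4 to H4 at the start? The alkene starts turned across the bond from Co4 to H4 and must line up on the way. Where does P3 stand relative to H4 on either side of the step? On Co4, P3 starts opposite H4, and at the end it stands beside H4. What holds H4 and C1 once the shift is done? At the end H4 and C1 are held by Co4 in an agostic contact that is not drawn. And how does the shape go from point to point?

Start at the metal. Co4-H4 reads 1.49 Å in the transition structure, against 1.46 Å before the step and 1.79 Å after the step, and Co4-C1 is 2.13 Å in the transition state, against 2.15 Å before the step and 2.24 Å after the step. Then follow the carbons. C1-H4 runs from 1.67 Å at the saddle point to 1.16 Å after the step. C1-C2 passes from 1.38 Å before the step to 1.40 Å at the saddle and to 1.50 Å after the step. Then look back at the metal. Co4-C2 runs from 2.07 Å at the saddle to 1.96 Å after the step, and at the transition state Co4-P3 comes to 2.16 Å; it is 2.21 Å before the step and 2.17 Å after the step. To finish the shape, the angle C2-Co4-H4 measures 89° at the transition state.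

Now the energies, the part worth writing down. The measure is gas-phase electronic energy, from the starting minimum. The step costs a climb of 2.9 kcal/mol to the saddle point, and the end side faces a return barrier of 8.2 kcal/mol. The path started from a single starting conformer. The second minimum sits 5.3 kcal/mol below the first. One barrier of the step, forward or back, lies near the method's error. Zero-point energy is left out of the electronic energies, while a hydrogen moves in this step. One arrangement of the ligands was computed. The earlier and later steps of the cycle were not calculated. No other reactive group of the molecule was tested. Which carbon ends on cobalt was set by the drawing and not found by the calculation.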